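In `N/[N:4]=[CH:8]\[C:3](N)(O)[OH:9]>>N[N:4]1[CH:8]([OH:9])[C:3]1(N)O`, C3-N4 and C8-O9 have to form, C3-O9 has to break, and C8-N4 drops to a single bond. What changes in this step is this: a carbon-nitrogen bond forms, a carbon-oxygen bond forms, a carbon-oxygen bond breaks and a carbon-nitrogen double bond becomes a single bond; the class of this step holds steps that start from one molecule, taken from a public data set and computed anew, that share one pattern of such changes with it. For the class it counts which bonds change and which of them share an atom, nothing else in the molecule; no member has more than 9 non-hydrogen atoms. The reactant is a hydrazone and holds no ring. N4 carries an amino group and stands doubly bonded to C8, which carries one hydrogen and a single bond to C3. C3 is a saturated carbon with three heteroatoms on it: the nitrogen of an amino group, the oxygen of a hydroxyl group, and O9, the oxygen of a second hydroxyl group. N4 and C3 are both neighbours of C8 in the chain, with no bond between them as drawn. O9 and C8 are likewise both neighbours of C3, again with no bond between them. Each new bond therefore spans a single intervening atom: C8 for C3-N4, and C3 for C8-O9. The new C3-N4 bond closes a three-membered ring of N4, C8 and C3, an aziridine. In it N4 bears an amino group, C8 bears a hydrogen and the hydroxyl group of O9, and C3 bears an amino group and a hydroxyl group. The geometries come from B3LYP-D3(BJ)/def2-SVP; the barriers, electronic energies in the gas phase, count from the minimum at the reactant end of the path. The barrier of this step: 74.0 kcal/mol at M06-2X/def2-TZVP; 72.0 kcal/mol at ωB97M-V/def2-TZVP; the move, -2.0 kcal/mol. Among the 74 steps of its class computed alike the median move is -2.6 kcal/mol; between -3.7 kcal/mol and -1.8 kcal/mol lie eight of ten: this step lies inside that span. The barrier at ωB97M-V/def2-TZVP of a next step computed alike is estimated by its barrier at M06-2X/def2-TZVP with the class's median added, give or take 1.1 kcal/mol: eight of ten or more of the counted steps lay inside. This step's own barriers, 74.0 kcal/mol at M06-2X/def2-TZVP and 72.0 kcal/mol at ωB97M-V/def2-TZVP, differ by 2.0 kcal/mol; the class's median added gives a sum of 71.4 kcal/mol, 0.6 kcal/mol away: within the allowance. This step belongs to the 74 steps counted.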